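Picture the forecaster's first glance at this reaction: `c1(ccc(c(c1)O)C(=O)[C@@H]([OH:9])Cc1ccc(O)cc1)O.Cn1c[n+:2]([C:7](=O)C)cc1.CC(C([O-:5])=O)C>>[O:9]([C@@H](Cc1ccc(cc1)O)C(c1ccc(O)cc1O)=O)[C:7](=O)C.O=C([OH:5])C(C)C.c1n(C)cc[n:2]1`. The step is an acyl transfer from an acyl imidazolium ion to an alcohol, with a carboxylate taking the proton. The forecaster saw the structures, the bonds that change, the method and the questions, but no number.

What caught its eye? The forecaster judged the acetyl methylimidazolium to be strongly activated. It pictured O9 of the substrate attacking C7, with the isobutyrate acting as a general base.

Now you can follow its thinking on the barrier. The forecaster reasoned that the partners would form a tightly bound ion pair in the gas phase. The carboxylate should be held against the cationic ring and close to the hydroxyl group. Part of that electrostatic stabilization should be given up as the carboxylate charge moves toward the forming tetrahedral centre, and that loss would raise the barrier.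

What pulls the other way? The forecaster argued that the acyl carbon would be very electrophilic and the leaving group excellent. It reasoned that the pre-organized base would avoid any free alkoxide. The neighbouring ketone was thought to reduce the nucleophilicity of O9 slightly and to make its proton a little more acidic. The forecaster concluded with one figure for the barrier from this balance.

And the proton, where should you look for it? The forecaster reasoned that an alcohol would be much less acidic than a carboxylic acid, so the proton should stay on O9 until that oxygen had bonded substantially to C7. It expected O9 to become oxonium-like and strongly acidic once that bonding developed. The forecaster pictured the proton close to the centre between O9 and O5 at the saddle point and somewhat nearer to O5. It inferred a length for H9-O5 and a length for O9-H9 from that picture.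

Now turn to the calculation. The origin of both geometries and energies is OrbMol v2, which is a neural network potential. The potential was fitted to ωB97M-V with def2-TZVPD. Electronic energies were corrected by a small network taught on similar steps at the potential's target DFT level. For everything that comes next, numbers mean gas-phase electronic energy, counted from the starting minimum; at the reactant end the molecules form a single complex.

How high does the step stand? You get a barrier that comes to 13.0 kcal/mol. The blind forecast of 13.0 kcal/mol for the barrier is exactly the calculated value. Next to it you can set a -25.1 kcal/mol reaction energy from start to end of the path, where the products remain together as one complex. The start is one located arrangement of the partners, in one conformer, which need not be the lowest.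

What does the transition state look like? Begin at C7, where the new bond to the substrate oxygen forms. The calculation yields O9-C7 measuring 2.12 Å at the saddle, and you can compare O9-C7 at 1.35 Å in the path's last minimum. For the bond to the imidazole nitrogen, you find C7-N2 of length 1.46 Å at the path's reactant end and C7-N2 at 1.50 Å at the saddle.

The Wiberg bond orders stem from GFN2-xTB. Around C7, the structure carries an O9-C7 bond order of 0.23 at the transition state and a C7-N2 bond order of 0.86. Around H9, it carries an H9-O5 bond order of 0.43 and an O9-H9 bond order of 0.40. With H9 already shared while O9-C7 is still weak, the proton moves earlier relative to that bond than the forecaster expected.

Where exactly is H9, then? Take the bond to the carboxylate oxygen, with H9-O5 of length 1.00 Å at the end of the path and H9-O5 at 1.19 Å at the transition state. The guess of 1.14 Å for H9-O5 is 0.05 Å shorter than the calculated value. Then take the bond to the substrate oxygen, with O9-H9 of length 0.99 Å at the reactant end and O9-H9 at 1.21 Å at the transition state. The guess of 1.30 Å for O9-H9 is 0.09 Å longer than the calculated value. Electronic energies hold no zero-point energy, and a hydrogen moves in this step. Not drawn is a hydrogen bond at the end, from the former H9 to N2. At the end of this path the imidazole has left the carbon; a shallow tetrahedral adduct on the way is not ruled out at the reference level.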